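Where does the bromine land on the new ring when this azide adds to this alkyne, and how high is the barrier on each route?

Let's start with what the drawings show. In `COc1ccccc1[N:9]=[N+:8]=[N-:6]` the azide chain runs N9, N8, N6. N9 carries the benzene ring, and that ring has a methoxy group on the carbon next to the one bonded to N9. N6 is the terminal nitrogen and carries no group. In `C[C:4]#[C:7]Br` the triple bond joins C4 and C7. C4 carries a methyl group, and C7 carries the bromine.

Both ends of the azide chain have to bond to the alkyne carbons, and there are two ways to pair them. Either way the product has a ring of five atoms, three nitrogens and two carbons. On the path called bromo-bearing carbon at terminal nitrogen, N9-C4 forms and N6-C7 forms, giving `COc1ccccc1-[n:9]1[n:8][n:6][c:7](Br)[c:4]1C`, with the methyl group next to N9. On the path called bromo-bearing carbon at substituted nitrogen, N9-C7 forms and N6-C4 forms, giving `COc1ccccc1-[n:9]1[n:8][n:6][c:4](C)[c:7]1Br`, with the bromine next to N9.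

The forecaster reasoned that N9 would be the nucleophilic end of the azide and N6 the electrophilic end. The forecaster thought that the lone pair of the bromine would push electron density toward C4 and that C7 would be left better able to accept electrons. The forecaster argued that N9 should pair with C4 and N6 with C7, but this mistakenly runs polarity matching backwards, since those premises would pair N9 with C7 and N6 with C4. The forecaster thought that a bromine atom next to N9 would meet a penalty from the aryl ring and that a methyl group there would meet a gentler one. The forecaster reasoned that the methoxy group would make that penalty grow. The forecaster expected that the path with N9 on C4 would have the lower barrier.

Now the barriers. What follows is electronic energy at ωB97M-V/def2-TZVP on geometries from B3LYP-D3(BJ)/def2-SVP in the gas phase wherever nothing else is named, with each barrier counted from the separated molecules. The blind forecast that the bromo-bearing carbon at terminal nitrogen path would have the lower barrier does not hold: the barrier in electronic energy above the separated molecules at ωB97M-V/def2-TZVP//B3LYP-D3(BJ)/def2-SVP in the gas phase on the bromo-bearing carbon at terminal nitrogen path, 19.9 kcal/mol, and that on the bromo-bearing carbon at substituted nitrogen path, 19.6 kcal/mol, are about the same.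

To look inside each transition state we use bond orders, and the bond orders are of Wiberg's kind, in the IAO basis, at B3LYP-D3(BJ)/def2-SVP. Begin with the pairing of N9 with C4 and N6 with C7. Here N9-C4 has made 19% of its change in bond order at the transition state of the bromo-bearing carbon at terminal nitrogen path, and N6-C7 has made 22% of its change in bond order. At the transition state of the bromo-bearing carbon at terminal nitrogen path, N6-C7 and N9-C4 are about equally far along.

Now swap the pairing, with N9 on C7 and N6 on C4. Here N9-C7 has made 20% of its change in bond order at the transition state of the bromo-bearing carbon at substituted nitrogen path, and N6-C4 has made 21% of its change in bond order. At the transition state of the bromo-bearing carbon at substituted nitrogen path, N6-C4 and N9-C7 are about equally far along.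

Set the two side by side, and the transition state is early in both paths. The two paths are about the same in the mean share of their change in bond order that the two forming bonds have made and the synchronicity, all at the transition state.

Back to the energies. The barrier in electronic energy above the separated molecules at ωB97M-V/def2-TZVP//B3LYP-D3(BJ)/def2-SVP in the gas phase of the bromo-bearing carbon at substituted nitrogen path and that of the bromo-bearing carbon at terminal nitrogen path lie 0.3 kcal/mol apart, which counts as about the same. For your question about the bromine, the bromo-bearing carbon at substituted nitrogen path and the bromo-bearing carbon at terminal nitrogen path lie too close to name a winner.

And the products at the end of each path? The reaction energy in electronic energy between the separate, relaxed molecules of the two sides at ωB97M-V/def2-TZVP//B3LYP-D3(BJ)/def2-SVP in the gas phase on the bromo-bearing carbon at terminal nitrogen path, -76.5 kcal/mol, is lower than that on the bromo-bearing carbon at substituted nitrogen path, -74.2 kcal/mol.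

One more pair of barriers is worth seeing, and the barrier in electronic energy above the separated molecules at B3LYP-D3(BJ)/def2-SVP in the gas phase on the bromo-bearing carbon at terminal nitrogen path, 15.5 kcal/mol, and that on the bromo-bearing carbon at substituted nitrogen path, 14.7 kcal/mol, are about the same.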